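Which bonds have to be made and which broken in `N#C[C-:2]([N+:8](C1CC1)=[CH2:7])[C:5](C1CCC1)=[O:9]>>N#C[C:2]1=[C:5](C2CCC2)[O:9][CH2:7][N:8]1C1CC1`? The new bond C7-O9 forms, and no bond breaks. In the same step, N8-C7 drops to a single bond, C5-O9 drops to a single bond, and C2-C5 rises to a double bond. As drawn, from left to right, this step is a ring closure of an acyl azomethine ylide to a 4-oxazoline.

What has to be known before anyone trusts a figure for this step? Three things: how high the saddle point stands, in which kind of energy that height is given, and from which zero it is counted. One convention comes at the outset: unless the sentence names something else, read every energy as electronic energy at ωB97M-V/def2-TZVP on geometries from B3LYP-D3(BJ)/def2-SVP in the gas phase and every barrier as measured from the reactant at its lowest located minimum. On that footing, the calculation finds a barrier that comes to 8.2 kcal/mol in electronic energy above the reactant at its lowest located minimum at ωB97M-V/def2-TZVP//B3LYP-D3(BJ)/def2-SVP in the gas phase.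

Is that bare figure the one to quote? The vibrations of the molecule have to be brought in, and the next question concerns their zero-point energy. Including that term yields a barrier that comes to 8.2 kcal/mol in electronic energy with zero-point energy above the reactant at its lowest located minimum at ωB97M-V/def2-TZVP//B3LYP-D3(BJ)/def2-SVP in the gas phase. Going from electronic energy to electronic energy with zero-point energy at B3LYP-D3(BJ)/def2-SVP in the gas phase moves the barrier, counted from the reactant at its lowest located minimum, by 0.0 kcal/mol: the two values count as about the same.

What about heat? The enthalpy of activation is the difference in enthalpy between the transition state and the reactant, the heat taken up at constant pressure in reaching the saddle point. For this step, the computed value is a barrier that comes to 7.8 kcal/mol in enthalpy above the reactant at its lowest located minimum at ωB97M-V/def2-TZVP//B3LYP-D3(BJ)/def2-SVP in the gas phase. Going from electronic energy to enthalpy at B3LYP-D3(BJ)/def2-SVP in the gas phase moves the barrier, counted from the reactant at its lowest located minimum, by 0.4 kcal/mol: the two values count as about the same.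

And the free energy, the quantity a sceptic asks for next? The harmonic treatment brings a barrier that comes to 8.9 kcal/mol in free energy (harmonic, 1 atm) above the reactant at its lowest located minimum at ωB97M-V/def2-TZVP//B3LYP-D3(BJ)/def2-SVP in the gas phase. Does the handling of the low modes matter? Treating them after Grimme brings a barrier that comes to 8.7 kcal/mol in free energy (low modes after Grimme, 1 atm) above the reactant at its lowest located minimum at ωB97M-V/def2-TZVP//B3LYP-D3(BJ)/def2-SVP in the gas phase. The standard state remains to be tested. Under the other standard state, the harmonic treatment gives a barrier that comes to 8.9 kcal/mol in free energy (harmonic, 1 M) above the reactant at its lowest located minimum at ωB97M-V/def2-TZVP//B3LYP-D3(BJ)/def2-SVP in the gas phase. The Grimme treatment, under that same standard state, gives a barrier that comes to 8.7 kcal/mol in free energy (low modes after Grimme, 1 M) above the reactant at its lowest located minimum at ωB97M-V/def2-TZVP//B3LYP-D3(BJ)/def2-SVP in the gas phase.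

One question is still open: from where is the barrier counted? Every figure so far starts from the reactant at its lowest located minimum. The minimum at the reactant end of the path is a starting point of its own. Counted from there, the step has a barrier that comes to 5.5 kcal/mol in electronic energy above the minimum at the reactant end of the path at ωB97M-V/def2-TZVP//B3LYP-D3(BJ)/def2-SVP in the gas phase.

Where does the step lead? It ends at `N#CC1=C(C2CCC2)OCN1C1CC1`. The step has a reaction energy of -13.5 kcal/mol in electronic energy between the minima at the two ends of the path at ωB97M-V/def2-TZVP//B3LYP-D3(BJ)/def2-SVP in the gas phase. The calculation also reports a reaction energy of -6.9 kcal/mol in electronic energy between the minima at the two ends of the path at B3LYP-D3(BJ)/def2-SVP in the gas phase.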